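`COC[N:5]=[N+:3]=[N-:6].C/[CH:7]=[CH:9]\[N+](=O)[O-]`

What happens to the barrier of this ring closure when we swap one group on N5, the end nitrogen of the azide, and leave everything else alone? Let us put the methoxymethyl member on the board: `COC[N:5]=[N+:3]=[N-:6].C/[CH:7]=[CH:9]\[N+](=O)[O-]>>COC[N:5]1[N:3]=[N:6][C@H:9]([N+](=O)[O-])[C@@H:7]1C`. The vinyl member takes `C=CN=[N+]=[N-]` in place of `COCN=[N+]=[N-]`, and the partner `C/C=C\[N+](=O)[O-]` stays as it is.

We read the drawing from left to right. Two bonds form, N5-C7 and N6-C9. C7 carries the methyl group and C9 carries the nitro group. C7-C9, drawn double in the partner, drops to a single bond, as does N3-N5 in the azide, and N5, N3, N6, C9 and C7 end up in a five-membered ring.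

Now the change itself. In one member N5 carries a carbon that is double-bonded to a methylene end. In the other it carries a methylene linked through oxygen to a methyl group. Either way, the varied group stands directly on an atom that gains a bond.

What does that do to the barrier? In which direction does it go, and by how much? From here on, energies are given in electronic energy at ωB97M-V/def2-TZVP//B3LYP-D3(BJ)/def2-SVP in the gas phase, unless something else is named, and a barrier is counted from the separated molecules. With both members on the board, going from the vinyl member to the methoxymethyl member lowers the barrier in electronic energy above the separated molecules at ωB97M-V/def2-TZVP//B3LYP-D3(BJ)/def2-SVP in the gas phase by 1.7 kcal/mol, from 18.5 kcal/mol to 16.8 kcal/mol.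

Let us look at the two transition states. Bond orders are Wiberg bond orders in the IAO basis, at B3LYP-D3(BJ)/def2-SVP. The group stands on N5. The bond to ask about next is N5-C7, the one that grows from that very atom. How far has it come in each member? Then N6-C9, at the other end of the azide, on the carbon with the nitro group: how far has that one come? And how evenly do the two new bonds share the change? The two members are about the same in the mean share of their change in bond order that the two forming bonds have made, the share of its change in bond order that N5-C7 has made, the share of its change in bond order that N6-C9 has made and the synchronicity, all at the transition state. As for the place of the saddle point along the path, the transition state is early in both members.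

Where does each path end? The calculation closes the vinyl path with a reaction energy of -30.6 kcal/mol in electronic energy between the separate, relaxed molecules of the two sides at ωB97M-V/def2-TZVP//B3LYP-D3(BJ)/def2-SVP in the gas phase for the vinyl member. Beside it we write a reaction energy of -31.6 kcal/mol in electronic energy between the separate, relaxed molecules of the two sides at ωB97M-V/def2-TZVP//B3LYP-D3(BJ)/def2-SVP in the gas phase for the methoxymethyl member.

One more line goes on the board, from the level that produced the geometries. The barrier in electronic energy above the separated molecules at B3LYP-D3(BJ)/def2-SVP in the gas phase for the vinyl member, 12.8 kcal/mol, is higher than that for the methoxymethyl member, 10.3 kcal/mol.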